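`C[c:9]1[n:7][n:8][cH:11][n:6][n:3]1.COC(=O)O[CH:2]=[CH2:1]>>COC(=O)O[C@@H:2]1[C@@:9]2(C)[N:7]=[N:8][C@H:11]([N:6]=[N:3]2)[CH2:1]1`

`C[c:9]1[n:7][n:8][cH:11][n:6][n:3]1.C1CC1[CH:2]=[CH2:1]>>C[C@@:9]12[N:7]=[N:8][C@@H:11]([N:6]=[N:3]1)[CH2:1][C@H:2]2C1CC1`

Each of the two reactions drawn here, read from left to right, is a Diels-Alder reaction of an azine with an alkene or allene.

The azine is the same in the methoxycarbonyloxy member and in the cyclopropyl member: a methyltetrazine, a six-membered ring of C9, N7, N8, C11, N6 and N3, with four nitrogens and two carbons. C9 carries the methyl group and C11 carries a hydrogen. The partner in each case is a terminal alkene: a methylene end, C1, double-bonded to C2, which bears one hydrogen and one group. The bond changes are common to both members. Two bonds form, C9-C2 and C11-C1, so the alkene spans the ring from carbon to carbon. C2-C1 drops to a single bond. N3-N6 and N7-N8 each rise to a double bond, while C9-N3, C9-N7, N6-C11 and N8-C11 each drop to a single bond. No atom leaves in the reaction as drawn. The one group that differs sits on C2, an atom that gains a bond: in the methoxycarbonyloxy member it is joined to C2 through an oxygen, and in the cyclopropyl member it is a three-membered carbon ring joined through one of its carbons. Each product is bicyclic, with C9 and C11 as bridgeheads joined by three bridges of two atoms each: N7-N8, N3-N6 and C2-C1.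

Both members' barriers are counted from the separated molecules; which barrier is the lower is said only for gaps over 1.0 kcal/mol; the barriers are given in electronic energy, in the gas phase; the energies at both levels rest on the geometries optimised at B3LYP-D3(BJ)/def2-SVP.

For the methoxycarbonyloxy member the barrier at M06-2X/def2-TZVP is 18.1 kcal/mol, for the cyclopropyl member it is 13.5 kcal/mol; the cyclopropyl member's is the lower by 4.6 kcal/mol.

The methoxycarbonyloxy member's barrier stands at 18.5 kcal/mol and the cyclopropyl member's at 14.2 kcal/mol at ωB97M-V/def2-TZVP: the two lie 4.3 kcal/mol apart, and the cyclopropyl member has the lower barrier.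

With the change of level the methoxycarbonyloxy member's barrier moves by +0.4 kcal/mol and the cyclopropyl member's by +0.7 kcal/mol; with its sign, as the cyclopropyl member's barrier less the methoxycarbonyloxy member's, the gap reads -4.6 kcal/mol and then -4.3 kcal/mol: a move of 0.3 kcal/mol.

Taking the counted pairs of the class together, 319 pairs of 277 reactions, the median size of a barrier's move is 0.4 kcal/mol, that of a gap's move 0.2 kcal/mol; 0.5 kcal/mol or less is the move of eight gaps in ten; the order that is called at M06-2X/def2-TZVP, in 208 pairs, stands at ωB97M-V/def2-TZVP in 192, is turned round in none and is too close to call in 16; this pair is one of those counted.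

Where a further pair of the class comes in, take the gap at M06-2X/def2-TZVP as the estimate of the gap at ωB97M-V/def2-TZVP, usually to within 0.5 kcal/mol; the barriers themselves move at least twice as far: 0.4 kcal/mol in the median against 0.2 kcal/mol; how true either level is lies outside these numbers.

This pair's gap moves by 0.3 kcal/mol, within the allowance of 0.5 kcal/mol; the order of the two holds, with the cyclopropyl member the lower at M06-2X/def2-TZVP as at ωB97M-V/def2-TZVP.

How often such an estimate holds was counted on some computed cases of the class; for further cases it may hold less often.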